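How high is the barrier when this nitrone meets this alkyne, and which of the many possible numbers deserves the name?

Start with the two molecules as drawn: `C/[N+:3]([O-:1])=[CH:7]/c1ccccc1Cl.CS[C:2]#[C:6]C>>CS[C:2]1=[C:6](C)[C@@H:7](c2ccccc2Cl)[N:3](C)[O:1]1`. On the left, N3 carries a methyl group and a formal positive charge, and O1 carries the negative charge. C7 bears one hydrogen and a benzene ring with a chlorine ortho to the point of attachment. The alkyne has a methylthio group on C2 and a methyl group on C6. On the right, C7-C6 and O1-C2 are new bonds, C7-N3 drops to a single bond, C2-C6 drops from a triple to a double bond, and a ring closes through O1, N3, C7, C6 and C2.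

The step drawn here, read from left to right, is a 1,3-dipolar cycloaddition of a nitrone to an alkyne.

From these structures alone, the forecaster judged the alkyne to be internal and only mildly activated. It reasoned that the aryl ring on C7 would have to give up part of its conjugation with the dipole at the saddle point. The methylthio group was expected to polarize the alkyne and ease the addition compared with a plain dialkyl alkyne. For the whole step, a strongly exothermic result was expected, with two new sigma bonds taking the place of pi bonds. The forecaster thought that the lost conjugation between nitrone and aryl ring would temper this somewhat.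

Now for the height itself. For what follows, the setting, unless another is named: electronic energy, ωB97M-V/def2-TZVP//B3LYP-D3(BJ)/def2-SVP, the gas phase, with a barrier measured from the separated molecules. In the calculation, this step has a barrier that comes to 16.1 kcal/mol above the separated molecules, in electronic energy at ωB97M-V/def2-TZVP//B3LYP-D3(BJ)/def2-SVP in the gas phase. The blind forecast of 18.0 kcal/mol for the barrier in electronic energy above the separated molecules at ωB97M-V/def2-TZVP//B3LYP-D3(BJ)/def2-SVP in the gas phase proved 1.9 kcal/mol too high, which counts as a hit.

That is only the first of several numbers for one saddle point. Zero-point energy is the vibrational energy that a molecule keeps even at absolute zero. With that term included, the step shows a barrier that comes to 17.1 kcal/mol above the separated molecules, in electronic energy with zero-point energy at ωB97M-V/def2-TZVP//B3LYP-D3(BJ)/def2-SVP in the gas phase. Next comes a barrier that comes to 16.6 kcal/mol above the separated molecules, in enthalpy at ωB97M-V/def2-TZVP//B3LYP-D3(BJ)/def2-SVP in the gas phase. Going on to free energy brings a barrier that comes to 31.2 kcal/mol above the separated molecules, in free energy (harmonic, 1 atm) at ωB97M-V/def2-TZVP//B3LYP-D3(BJ)/def2-SVP in the gas phase. With the low modes treated after Grimme, the step has a barrier that comes to 31.7 kcal/mol above the separated molecules, in free energy (low modes after Grimme, 1 atm) at ωB97M-V/def2-TZVP//B3LYP-D3(BJ)/def2-SVP in the gas phase. Changing the standard state gives a barrier that comes to 29.4 kcal/mol above the separated molecules, in free energy (harmonic, 1 M) at ωB97M-V/def2-TZVP//B3LYP-D3(BJ)/def2-SVP in the gas phase, and the Grimme treatment on that state gives a barrier that comes to 29.8 kcal/mol above the separated molecules, in free energy (low modes after Grimme, 1 M) at ωB97M-V/def2-TZVP//B3LYP-D3(BJ)/def2-SVP in the gas phase.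

Now keep the geometries and vary the method. Level after level on the same structures (the saddle point and the minima on both sides, from B3LYP-D3(BJ)/def2-SVP), the barrier in electronic energy above the separated molecules in the gas phase reads 10.7 kcal/mol at B3LYP-D3(BJ)/def2-SVP, 15.4 kcal/mol at M06-2X/6-311+G(d,p), 16.8 kcal/mol at ωB97X-D/6-311+G(d,p), 14.0 kcal/mol at ωB97X-D/def2-SVP and 16.1 kcal/mol at ωB97M-V/def2-TZVP. Three of these levels can be set against the one that made the geometries. With B3LYP-D3(BJ)/def2-SVP as the reference, ωB97X-D/def2-SVP//B3LYP-D3(BJ)/def2-SVP gives a barrier, counted from the separated molecules, that is 3.3 kcal/mol higher, in electronic energy in the gas phase. Likewise, with B3LYP-D3(BJ)/def2-SVP as the reference, M06-2X/6-311+G(d,p)//B3LYP-D3(BJ)/def2-SVP gives a barrier, counted from the separated molecules, that is 4.7 kcal/mol higher, in electronic energy in the gas phase. And with B3LYP-D3(BJ)/def2-SVP as the reference, ωB97X-D/6-311+G(d,p)//B3LYP-D3(BJ)/def2-SVP gives a barrier, counted from the separated molecules, that is 6.1 kcal/mol higher, in electronic energy in the gas phase.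

Last, where does the step lead? The geometry's own level shows a -30.7 kcal/mol reaction energy between the minima at the two ends of the path, in electronic energy at B3LYP-D3(BJ)/def2-SVP in the gas phase. The path ends with a -38.3 kcal/mol reaction energy between the minima at the two ends of the path, in electronic energy at ωB97M-V/def2-TZVP//B3LYP-D3(BJ)/def2-SVP in the gas phase. The free molecules show a -47.8 kcal/mol reaction energy between the separate, relaxed molecules of the two sides, in electronic energy at ωB97M-V/def2-TZVP//B3LYP-D3(BJ)/def2-SVP in the gas phase. The blind forecast of -42.0 kcal/mol for the reaction energy in electronic energy between the separate, relaxed molecules of the two sides at ωB97M-V/def2-TZVP//B3LYP-D3(BJ)/def2-SVP in the gas phase proved 5.8 kcal/mol too high.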